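The acetamido member is drawn as `C[N+:2](=[CH2:1])[CH2-:8].CC(=O)N[CH:5]=[CH2:4]>>CC(=O)N[C@@H:5]1[CH2:8][N:2](C)[CH2:1][CH2:4]1`, and the methyl member as `C[N+:2](=[CH2:1])[CH2-:8].C[CH:5]=[CH2:4]>>C[N:2]1[CH2:1][CH2:4][C@H:5](C)[CH2:8]1`. One class holds both reactions shown: taken from left to right as drawn, either one is a 1,3-dipolar cycloaddition of an azomethine ylide to an alkene.

The single change between the two members is the group on C5: the acetamido member carries an acetamido group there, bound through its nitrogen, and the methyl member carries a methyl group. On the left-hand side of each reaction stand two separate molecules. One is the azomethine ylide, in which N2 bears a formal positive charge and a double bond to C1, and C8, bound to N2, bears a formal negative charge. The other is the alkene, with its double bond between C4 and C5. On the right-hand side stands one neutral molecule, with a five-membered ring of N2, C1, C4, C5 and C8. Two bonds are new in both reactions: C1-C4 forms and C8-C5 forms. C1-N2 drops to a single bond and C4-C5 drops to a single bond; no bond between labelled atoms breaks. The formal charges on N2 and C8 are gone. The changed group sits directly on C5, an atom whose bonds change: on the left-hand side C5 is an alkene carbon, and on the right-hand side it is a ring carbon holding the new C8-C5 bond.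

One definition serves both members: right-hand side less left-hand side, taken between the separate, relaxed molecules of the two sides; at neither level is a structure relaxed again: reactants and products stand as optimised at B3LYP-D3(BJ)/def2-SVP; only the level changes; the reaction energies stay electronic and in the gas phase; which member has the lower, that is the more negative, reaction energy is said only for differences above 1.0 kcal/mol. At B3LYP-D3(BJ)/def2-SVP the acetamido member shows a reaction energy of -67.0 kcal/mol, the methyl member one of -69.1 kcal/mol, so that the methyl member lies 2.1 kcal/mol lower. For the reaction energy at ωB97M-V/def2-TZVP the calculation returns -72.4 kcal/mol for the acetamido member and -73.4 kcal/mol for the methyl member; neither is named as the lower, since 1.0 kcal/mol is too close to call. Run the methyl member's reaction forwards and the acetamido member's backwards, on paper: the energy of that exchange is the methyl member's reaction energy less the acetamido member's. Putting ωB97M-V/def2-TZVP in place of B3LYP-D3(BJ)/def2-SVP shifts the acetamido member's reaction energy by -5.4 kcal/mol and the methyl member's by -4.3 kcal/mol: the difference goes from -2.1 kcal/mol to -1.0 kcal/mol, a change of 1.1 kcal/mol. For 381 pairs from 354 reactions of the class, this change of level shifts a reaction energy by 6.8 kcal/mol and the difference within a pair by 0.6 kcal/mol, median sizes; in eight pairs out of ten the difference changes by at most 1.3 kcal/mol; of 298 pairs with a lower member at B3LYP-D3(BJ)/def2-SVP, that member is still the lower at ωB97M-V/def2-TZVP in 265, the other one in 1, and the call is too close in 32; this pair was itself counted. For one more pair from the class, the difference at ωB97M-V/def2-TZVP can be put equal to the one at B3LYP-D3(BJ)/def2-SVP, a rule that is off by 1.3 kcal/mol or less eight times out of ten; the lower member stays the lower in 265 of 298 pairs that can be ranked; the 0.6 kcal/mol of a difference compares with 6.8 kcal/mol for a reaction energy on its own: at least double; what is measured is the change of level, not the error of either level. For this pair the rule is off by 1.1 kcal/mol, a miss within the 1.3 kcal/mol that covers eight pairs in ten; the ranking that can be given at B3LYP-D3(BJ)/def2-SVP, with the methyl member lower, is too close to call at ωB97M-V/def2-TZVP.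

How often such an estimate holds was counted on some computed cases of the class; for further cases it may hold less often.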